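Notes to self on the azide plus enal cycloaddition. Start from the drawings. The azide `N#CC[N:7]=[N+:5]=[N-:8]` carries a cyanomethyl group on N7; N5 is the central nitrogen with the formal positive charge, and N8 is the terminal nitrogen with the formal negative charge. The alkene partner `C/[CH:6]=[CH:3]/C=O` has a methyl group on C6 and the aldehyde group on C3, on opposite sides of the double bond as drawn.

In the product `C[C@H:6]1[N:7](CC#N)[N:5]=[N:8][C@@H:3]1C=O` the substituted nitrogen is joined to the methyl-bearing carbon and the terminal nitrogen to the carbon next to the aldehyde. So N7-C6 forms and N8-C3 forms. C6-C3 and N7-N5 each drop to a single bond, and the formal charges on N5 and N8 are gone. The product ring as drawn has five members: three nitrogens and two carbons.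

At the saddle point the reacting atoms N7, N5, N8, C3 and C6 form a ring of five atoms, and the aldehyde carbonyl group is s-cis to the reacting C6-C3 double bond. The saddle point and the minima on both sides were optimised at B3LYP-D3(BJ)/def2-SVP in the gas phase; every other level named below is a single point on those geometries.

Questions to keep open. How high is the barrier at the level that gave the geometries? What does each of the other levels make of the same geometries? Which way, and by how much, does each differ from the geometry's own level?

Convention before any number: energies are given in electronic energy at B3LYP-D3(BJ)/def2-SVP in the gas phase, unless something else is named, and a barrier is counted from the separated molecules.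

For the geometry's own level the calculation finds a barrier of 11.1 kcal/mol in electronic energy above the separated molecules at B3LYP-D3(BJ)/def2-SVP in the gas phase. Next in my order of names comes a barrier of 17.8 kcal/mol in electronic energy above the separated molecules at B3LYP/6-31G(d)//B3LYP-D3(BJ)/def2-SVP in the gas phase. On the same geometries, the third name on my list comes with a barrier of 10.5 kcal/mol in electronic energy above the separated molecules at B3LYP-D3(BJ)/6-31G(d)//B3LYP-D3(BJ)/def2-SVP in the gas phase. The next name on my list comes with a barrier of 13.8 kcal/mol in electronic energy above the separated molecules at M06-2X/6-31G(d)//B3LYP-D3(BJ)/def2-SVP in the gas phase. The remaining one has a barrier of 19.6 kcal/mol in electronic energy above the separated molecules at ωB97X-D/def2-TZVP//B3LYP-D3(BJ)/def2-SVP in the gas phase.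

Reaction energies, same order. The computed values begin with a reaction energy in electronic energy between the separate, relaxed molecules of the two sides at B3LYP-D3(BJ)/def2-SVP in the gas phase that comes to -26.1 kcal/mol. Then there is a reaction energy in electronic energy between the separate, relaxed molecules of the two sides at B3LYP/6-31G(d)//B3LYP-D3(BJ)/def2-SVP in the gas phase that comes to -20.0 kcal/mol. After it stands a reaction energy in electronic energy between the separate, relaxed molecules of the two sides at B3LYP-D3(BJ)/6-31G(d)//B3LYP-D3(BJ)/def2-SVP in the gas phase that comes to -27.1 kcal/mol. Then a reaction energy in electronic energy between the separate, relaxed molecules of the two sides at M06-2X/6-31G(d)//B3LYP-D3(BJ)/def2-SVP in the gas phase that comes to -33.6 kcal/mol is what I have. To close the set, there is a reaction energy in electronic energy between the separate, relaxed molecules of the two sides at ωB97X-D/def2-TZVP//B3LYP-D3(BJ)/def2-SVP in the gas phase that comes to -26.2 kcal/mol.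

Now the shifts, same order again. Set against B3LYP-D3(BJ)/def2-SVP, B3LYP/6-31G(d)//B3LYP-D3(BJ)/def2-SVP raises the barrier, counted from the separated molecules, by 6.7 kcal/mol, both in electronic energy in the gas phase. Set against B3LYP-D3(BJ)/def2-SVP, B3LYP-D3(BJ)/6-31G(d)//B3LYP-D3(BJ)/def2-SVP moves the barrier, counted from the separated molecules, by 0.6 kcal/mol, which counts as about the same, both in electronic energy in the gas phase. Set against B3LYP-D3(BJ)/def2-SVP, M06-2X/6-31G(d)//B3LYP-D3(BJ)/def2-SVP raises the barrier, counted from the separated molecules, by 2.6 kcal/mol, both in electronic energy in the gas phase. Set against B3LYP-D3(BJ)/def2-SVP, ωB97X-D/def2-TZVP//B3LYP-D3(BJ)/def2-SVP raises the barrier, counted from the separated molecules, by 8.5 kcal/mol, both in electronic energy in the gas phase.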